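Let us start with what is drawn on the board. The alkene `C/[CH:7]=[CH:8]/C` carries one methyl group and one hydrogen on each of C7 and C8. Its partner `O=[CH:1][NH:2]O` has a formyl carbon, C1, doubly bonded to oxygen and singly bonded to N2. The nitrogen N2 bears a hydrogen and a hydroxyl group. In the product `C[CH:7]([CH:8](C)[CH:1]=O)[NH:2]O` the formyl group sits on C8 and the hydroxylamino group sits on C7. We can read the changes straight off. C8-C1 forms, C7-N2 forms, and N2-C1 breaks. The double bond C8-C7 drops to a single bond. The reacting atoms C1, N2, C7 and C8 form a ring of four atoms at the transition state.

What would one expect from these structures alone? The forecaster reasoned that nothing in either partner eases the exchange. It thought the alkene would be unpolarised, with only two methyl groups to help it. The amide carbon-nitrogen bond was expected to be strong. The forecaster argued that the amide would have to twist, the nitrogen pyramidalise and the alkene carbons go toward tetrahedral all at once, so it expected a costly climb. For the sequence, the forecaster pictured the alkene carbon attacking the carbonyl carbon as the most polar contact available, so it guessed that C8-C1 would change before C7-N2. The forecaster assumed a single saddle with no intermediate, so the path should run in one stage. Since making and breaking would be intertwined, the forecaster concluded that the transition state should be central.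

Now we walk the path, and we need two conventions. For the energies, barriers are counted from the complex of the two partners; unless something else is named they are given in electronic energy, in the gas phase, at B3LYP-D3(BJ)/def2-SVP. For the bonds, the bond orders are of Wiberg's kind, in the IAO basis.

We look at the four-atom arrangement near the reactant end, where the two carbon ends of the alkene face C1 and N2: 2% into the stretch of the path in which the bonds change, the electronic energy at B3LYP-D3(BJ)/def2-SVP in the gas phase stands at 16.1 kcal/mol above the complex of the two partners; C8-C1 is 2.57 Å long (bond order 0.04), C7-N2 is 2.59 Å long (0.01), N2-C1 is 1.40 Å long (1.10).

Next we go to the top of the profile and look at the same three contacts again. There, 41% into that stretch the energy stands at 45.2 kcal/mol; C8-C1 is 1.84 Å long (bond order 0.55), C7-N2 is 2.09 Å long (0.32), N2-C1 is 1.53 Å long (0.85).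

Where does the saddle sit on this stretch? The blind forecast that the transition state would be central holds: judged by how far the bond changes have come, the transition state is central.

How high is it? The optimised saddle point corresponds to a 45.2 kcal/mol barrier in electronic energy above the complex of the two partners at B3LYP-D3(BJ)/def2-SVP in the gas phase. A single-point energy on the same geometry yields a 46.9 kcal/mol barrier in electronic energy above the complex of the two partners at ωB97M-V/def2-TZVP//B3LYP-D3(BJ)/def2-SVP in the gas phase. On the height, the blind forecast of 56.0 kcal/mol for the barrier in electronic energy above the complex of the two partners at B3LYP-D3(BJ)/def2-SVP in the gas phase was 10.8 kcal/mol too high.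

Do the bonds change one by one? For the new carbon-carbon bond and the old amide bond the calculation is definite: along the path N2-C1 lags behind C8-C1. As for the two new bonds, the blind forecast that C8-C1 would change before C7-N2 along the path has the numbers leaning in its favour: they put C8-C1 ahead, though not by enough on every measure for a firm call.

That leaves the shape of the profile. The forecast that the path would run in one stage holds: the path runs in one stage.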